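Which bonds change in the step drawn here, and what does the calculation give for its barrier?

In `C/[C:8](=[CH:9]/[C:2](c1ccccc1Cl)=[O:4])[O:7][CH:6]=O>>C[C:8](/[CH:9]=[C:2](/c1ccccc1Cl)[O:4][CH:6]=O)=[O:7]`, C8 carries a methyl group and O7, C9 carries one hydrogen, C2 carries an ortho-chlorophenyl group and the carbonyl oxygen O4, and O7 carries the formyl group, whose carbon is C6. As drawn, from left to right, this step is a 1,5-shift of an acyl group between the two oxygens of an enol ester of a 1,3-dicarbonyl compound.

The reactant `C/[C:8](=[CH:9]/[C:2](=[O:4])c1ccccc1Cl)[O:7][CH:6]=O` contains the chain O4, C2, C9, C8, O7, in which O4 is doubly bonded to C2, C2 singly bonded to C9, C9 doubly bonded to C8, and C8 singly bonded to O7. The double bond C9-C8 is drawn with O7 and C2 on the same side, and with the methyl group opposite C2. Beyond O7 stands C6, which bears one hydrogen and a doubly bonded oxygen that carries no label. C6 keeps both of these in the step and changes only its partner in the chain. O7-C6 breaks. O4-C6 forms. Along the chain, each of the four bonds changes its order: O4-C2 drops to a single bond, C2-C9 rises to a double bond, C9-C8 drops to a single bond, and C8-O7 rises to a double bond. The ortho-chlorophenyl group on C2 and the methyl group on C8 lie outside the six bonds that change. In the product `C[C:8](=[O:7])/[CH:9]=[C:2](\[O:4][CH:6]=O)c1ccccc1Cl`, O4 bears the formyl group, O7 is the carbonyl oxygen of C8, and the new double bond C2-C9 is drawn with O4 and C8 on the same side.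

Electronic energies in the gas phase, barriers from the reactant at its lowest located minimum; both levels on geometries from B3LYP-D3(BJ)/def2-SVP. This step's barrier is 10.5 kcal/mol at B3LYP-D3(BJ)/def2-SVP and 10.4 kcal/mol at B3LYP-D3(BJ)/def2-TZVP: it moves by -0.1 kcal/mol. For that change the class's median is -0.1 kcal/mol over 208 steps computed alike; eight of ten lie between -0.5 kcal/mol and +0.7 kcal/mol; this step lies inside that span. Between B3LYP-D3(BJ)/def2-SVP and B3LYP-D3(BJ)/def2-TZVP the class's median move is small, -0.1 kcal/mol: on a next step of this class computed alike it is the allowance that counts: 0.8 kcal/mol around the barrier at B3LYP-D3(BJ)/def2-SVP with the median added, as in eight of ten or more of these steps. For this step the sum is 10.4 kcal/mol and the barrier at B3LYP-D3(BJ)/def2-TZVP 10.4 kcal/mol: 0.0 kcal/mol apart, within the allowance; with nothing added the two barriers lie 0.1 kcal/mol apart; this step is one of the 208 steps counted.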